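Student: How does `N=[CH2:4].C=C(N)[C:7](C)=[CH2:9]>>[H]/N=[CH:4]/[C:7](C)(C(=C)N)[CH3:9]` run, and how high is its barrier?

Tutor: Start with what the drawing shows. In the imine, C4 is double-bonded to nitrogen and carries H4. In the diene, C7 carries a methyl group and a vinyl group with an amino group on its inner carbon, and C7 is double-bonded to the methylene end C9. Comparing the two sides, C7-C4 forms, C9-H4 forms, C4-H4 breaks, and C7-C9 drops to a single bond. H4 moves from C4 to C9, and C7 becomes a quaternary carbon. The reacting atoms C4, H4, C9 and C7 form a ring of four atoms at the transition state.

From these structures the forecaster reasoned that H4 would move toward C9 ahead of the closing of C7-C4. The forecaster mistakenly held that positive charge at C7 should then spread through the vinyl group onto the amino nitrogen, though that nitrogen sits on the middle carbon of the allyl unit and the charge can spread only to the vinyl group's end carbon; negative charge at C4 was expected to pass to the imine nitrogen. The forecaster concluded that C4-H4 would change before C7-C4, with the hydrogen shift nearly complete at a late transition state. The forecaster pictured a second, distinct phase on the descent in which C7-C4 would form, so the path should run in two stages. The forecaster judged that a four-centre step at a terminal methylene would stay costly despite the supposed spread of charge.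

Now we follow the path from the reactant end. The level is B3LYP-D3(BJ)/def2-SVP in the gas phase and the energies are given in electronic energy, unless something else is named; a barrier is counted from the complex of the two partners. By bond order is meant the Wiberg bond order in the IAO basis.

Watch C4, C7 and H4 on the climb. 24% into the stretch of the path in which the bonds change, the electronic energy at B3LYP-D3(BJ)/def2-SVP in the gas phase stands at 45.4 kcal/mol above the complex of the two partners; C9-H4 is 2.11 Å long (bond order 0.01), C7-C4 is 1.97 Å long (0.30), C4-H4 is 1.11 Å long (0.91).

Do the bonds change together or one after the other? The blind forecast that C4-H4 would change before C7-C4 along the path does not hold: along the path C7-C4 changes before C4-H4. Along the path C9-H4 lags behind C7-C4. As for the shape of the path, the blind forecast that the path would run in two stages does not hold: the path runs in one stage.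

Where does the transition state lie? The transition state comes at 57% of the stretch of the path in which the bonds change. The blind forecast that the transition state would be late does not hold: judged by how far the bond changes have come at the transition state, 39% on average (under 40% early, over 60% late), the transition state is early; the per cent of the stretch says where it lies on the way, which is another measure.

Now look at the three bonds C9-H4, C7-C4 and C4-H4 at the saddle point. 57% into the stretch of the path in which the bonds change, the electronic energy at B3LYP-D3(BJ)/def2-SVP in the gas phase stands at 65.2 kcal/mol above the complex of the two partners; C9-H4 is 1.74 Å long (bond order 0.20), C7-C4 is 1.73 Å long (0.71), C4-H4 is 1.20 Å long (0.72). At 57% of that stretch the path is not yet at its end: the energy there lies 85.9 kcal/mol above the minimum at the product end of the path. The step comes with a -20.7 kcal/mol reaction energy in electronic energy between the minima at the two ends of the path at B3LYP-D3(BJ)/def2-SVP in the gas phase.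

How high is the barrier? The calculation gives a 69.1 kcal/mol barrier in electronic energy above the complex of the two partners at ωB97M-V/def2-TZVP//B3LYP-D3(BJ)/def2-SVP in the gas phase. Beside it stands a 65.2 kcal/mol barrier in electronic energy above the complex of the two partners at B3LYP-D3(BJ)/def2-SVP in the gas phase. The blind forecast of 40.0 kcal/mol for the barrier in electronic energy above the complex of the two partners at B3LYP-D3(BJ)/def2-SVP in the gas phase lies 25.2 kcal/mol under the calculated value.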